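`c12OC[C@H](CN(Cc3cc(cc(c3)C(F)(F)F)C(F)(F)F)[C:6]([c:5]1[c:2](-[c:9]1[c:7](ccc[cH:8]1)[CH3:4])[n:3]c(n2)N(C)C)=O)C`

A: Which groups sit beside the moving bond C9-C2? `c12OC[C@H](CN(Cc3cc(cc(c3)C(F)(F)F)C(F)(F)F)[C:6]([c:5]1[c:2](-[c:9]1[c:7](ccc[cH:8]1)[CH3:4])[n:3]c(n2)N(C)C)=O)C`

B: Next to the axis, C7 bears a methyl group, C8 bears a hydrogen, C5 belongs to a fused ring and N3 is bare. C6 is the lactam carbonyl carbon of that fused ring, and the lactam nitrogen carries a bis(trifluoromethyl)benzyl group.

A: What happens at the bond?

B: No bond forms or breaks: this is the passage of two linked aromatic rings through one plane. The tolyl ring turns against the pyrimidine ring, and the ring atoms stay bonded as drawn.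

A: Where do the energies and structures come from?

B: The source of both geometries and energies is OrbMol v2, which is a neural network potential.

A: Which atoms meet on this path?

B: Going through the plane brings C7 past N3 and C8 past C5. A second flat form, C7 beside C5, was left out.

A: What did the forecaster make of the drawing?

B: The forecaster reckoned this passage the cheaper route, because the methyl on C7 slid past bare N3 while the small hydrogen on C8 met the lactam carbonyl. It judged the methyl against the lone pair of N3 a cheap contact, even helped by some attraction from the methyl hydrogens. It took the hydrogen on C8 pressing on C6 as the main cost, since the medium ring held the carbonyl out of the pyrimidine plane and kept that ring from bending away freely. Still, it thought the oxygen or the lactam nitrogen, lying off the plane, softened the contact a little. It counted on splayed bond angles at C2 and C9 and mild out-of-plane bending for further relief, and on regained conjugation to give a little energy back. It settled on a moderate barrier, and it pictured the rings at the start as strongly twisted but short of perpendicular, because some conjugation survived and the hydrogen side allowed it.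

A: What did the calculation give?

B: The zero is the starting form, with gas-phase electronic energy. The path shows a climb of 13.7 kcal/mol to the saddle point. The path started from one starting conformer.

A: And the verdict on that forecast?

B: For the barrier the forecast stood at 13.0 kcal/mol, 0.7 kcal/mol too low. The step ends 1.0 kcal/mol above its start. The finish faces a barrier of 12.7 kcal/mol for the way back.

A: How do the rings sit along the path?

B: The angle between the two ring planes reads 5° at the top, against about 70° at the outset and about 85° at the finish. On the twist at the start the forecaster gave 65°, which is about 5° too narrow. The torsion angle C7-C9-C2-C5 measures 173° at the top.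

A: Which contacts appear at the top?

B: Where C7 passes N3, the nearest approach is H4···N3 at 2.44 Å. Where C8 passes C5, H8···C6 closes to 2.08 Å at the top.

A: What about the bond itself and the angle beside it?

B: C9-C2 reads 1.51 Å at the top, against 1.49 Å at the outset and 1.49 Å at the finish. The angle C7-C9-C2 is 121° at the outset, 123° at the top and 120° at the finish.

A: What stands behind those energies?

B: The potential imitates ωB97M-V/def2-TZVPD.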